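Notes to self on one step. What the forecaster could see: the structures, the bonds that change, the level and the medium. What it could not see: any number of the calculation. The reaction as drawn is `CN[CH:4]([NH2:6])[CH2:3]C.C=[C:8]=[NH:5]>>[H]/[N:6]=[CH:4]\NC.C=[C:8]([NH2:5])[CH2:3]C`. Partner A is `C[CH2:3][CH:4]([NH2:6])NC`, which bears C3, C4, N6 and H6, and partner B is `C=[C:8]=[NH:5]`, which bears N5 and C8.

Reading the drawing first. Partner A has an ethyl group on C4, with C3 as its methylene carbon, and C4 also bears the methylamino group and the amino nitrogen N6, which carries H6. In partner B, C8 is doubly bonded both to a methylene end and to N5. C3-C4 breaks and C3-C8 forms. H6-N6 breaks and N5-H6 forms. C4-N6 rises to a double bond, and C8-N5 drops to a single bond. So C3 moves from C4 to C8, and H6 moves from N6 to N5. Counting around, C3, C4, N6, H6, N5 and C8 form a ring of six atoms at the transition state.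

The forecaster pictured a six-centre group transfer of the ene type. It reasoned that a saturated carbon-carbon bond would play the part that a carbon-hydrogen bond usually plays. The forecaster argued that such a bond would be directional and poorly polarizable, and that an alkyl group would bridge two centres less easily than a hydrogen. The barrier should then stand well above that of an ordinary hydrogen-transfer ene step. The forecaster expected the methylamino group to help somewhat by donating lone-pair density into the developing carbon-nitrogen double bond. That help was thought to take off only some of the extra cost. For the hydrogen, one would expect a position roughly midway between the two nitrogens, slightly closer to N6. The forecaster reasoned that the heavy atoms would lag and that the hydrogen motion would be coupled to them. With bond making and bond breaking comparably advanced, the transition state should sit centrally.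

Energies come next. The level is ωB97M-V/def2-TZVP//B3LYP-D3(BJ)/def2-SVP in the gas phase and the energies are given in electronic energy, unless something else is named; a barrier is counted from the separated molecules. The overall balance is a -17.8 kcal/mol reaction energy in electronic energy between the separate, relaxed molecules of the two sides at ωB97M-V/def2-TZVP//B3LYP-D3(BJ)/def2-SVP in the gas phase. For the climb itself there is a barrier of 62.0 kcal/mol in electronic energy above the separated molecules at B3LYP-D3(BJ)/def2-SVP in the gas phase. The figure to keep is a barrier of 72.1 kcal/mol in electronic energy above the separated molecules at ωB97M-V/def2-TZVP//B3LYP-D3(BJ)/def2-SVP in the gas phase. The blind forecast of 44.0 kcal/mol for the barrier in electronic energy above the separated molecules at ωB97M-V/def2-TZVP//B3LYP-D3(BJ)/def2-SVP in the gas phase came out 28.1 kcal/mol too low.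

What does each partner pay to reach that geometry? The electronic distortion energy of partner A at B3LYP-D3(BJ)/def2-SVP in the gas phase, 60.5 kcal/mol, is larger than that of partner B, 19.6 kcal/mol. Once they meet, the calculation finds an electronic interaction energy of -18.0 kcal/mol between the two distorted partners at the transition state at B3LYP-D3(BJ)/def2-SVP in the gas phase.

On to the saddle point itself, which has a single imaginary frequency of 597i cm-1. In that motion, of the stretching of the four forming and breaking bonds in the imaginary mode, C3-C8 makes up 45%, and of the stretching of the four forming and breaking bonds in the imaginary mode, C3-C4 makes up 38%. Those two carbon bonds get looked at now. The path begins with C3-C4 measuring 1.55 Å at the reactant end of the path, and the saddle point has C3-C4 measuring 2.28 Å at the transition state. The new bond shows C3-C8 measuring 2.22 Å and ends up as C3-C8 measuring 1.52 Å at the product end of the path.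

Then the hydrogen. The path finishes with N5-H6 measuring 1.02 Å, and the saddle point has N5-H6 measuring 1.85 Å at the transition state. The forecast of 1.38 Å for N5-H6 came out 0.47 Å too short. The other end of the transfer has H6-N6 measuring 1.02 Å at the reactant end of the path and H6-N6 measuring 1.04 Å at the transition state. The forecast of 1.22 Å for H6-N6 came out 0.18 Å too long.

Now bonding and charge. By bond order is meant the Wiberg bond order in the IAO basis, by charge the IAO charge, at B3LYP-D3(BJ)/def2-SVP. Between the partners, partner A has given up 0.29 e of charge at the transition state, and partner B has taken up 0.29 e of charge at the transition state. At C3 the path starts with a charge of -0.25 e on C3 at the reactant end of the path and reaches a charge of -0.39 e on C3 at the transition state. At N5 it starts with a charge of -0.38 e on N5 at the reactant end of the path and reaches a charge of -0.53 e on N5 at the transition state.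

For the bond orders, the bond order of C3-C8 at the transition state, 0.36, is larger than that of N5-H6, 0.10, and the bond order of C3-C4 at the transition state, 0.37, is smaller than that of H6-N6, 0.80. The saddle point also has a bond order of 1.26 for C4-N6 at the transition state and a bond order of 1.73 for C8-N5.

Now the sequence along the path. The path has a single stage. Along the path H6-N6 lags behind C3-C4, and along the path H6-N6 and N5-H6 change together.

How far has each bond come at the saddle point? C3-C4 stands at 62% of its change in bond order at the transition state. C3-C8 stands at 35% of its change in bond order, N5-H6 stands at 8% of its change in bond order, and H6-N6 stands at 11% of its change in bond order. The guess that the heavy atoms would lag does not hold: both carbon-carbon bonds are further along than the bonds to H6. On average the four forming and breaking bonds stand at 29% of their change in bond order. The blind forecast that the transition state would be central does not hold: the saddle point is early.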